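`[CH2:3]1[CH2:8][CH2:2][CH2:5][CH2:7][C:4]1([CH2:6]C(=O)Nc1cccc(OCc2nc3cc(ccc3cc2)F)c1)[C:1](O)=O`

A: Start with the groups on C4: a carboxylic acid through C1 and, through the methylene C6, an amide whose nitrogen holds a benzene ring, which leads by an ether link to a fluorine-bearing quinoline.

`[CH2:3]1[CH2:8][CH2:2][CH2:5][CH2:7][C:4]1([CH2:6]C(=O)Nc1cccc(OCc2nc3cc(ccc3cc2)F)c1)[C:1](O)=O`

B: Those groups share C4, and the ring runs C4-C3-C8-C2-C5-C7. Only C4 carries anything; the other ring carbons are plain methylenes, with C3 and C7 flanking C4 and C2 across from it.

A: The step is a cyclohexane ring passing out of its chair.

B: All the ring atoms take part, and the long amide arm hangs from C6 outside them. What did you use?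

A: Both energies and geometries were obtained with OrbMol v2, a neural network potential.

B: The drawing leaves the ring's shape open. Which way does each group on C4 point in the chair?

A: C6 on C4 is equatorial and C1 on C4 is axial in the starting chair.

B: Does an axial group settle which chair lies lower?

A: A chair with an axial group need not be the lower of the ring's two chairs.

B: What shape does the ring take along the path?

A: The ring sets out as a chair and ends as a boat-like form. At the saddle point the ring's puckering amplitude comes to 0.56 Å; it is 0.55 Å in the chair and 0.76 Å in the boat-like form.

B: And what stands behind the energies?

A: The potential approximates ωB97M-V/def2-TZVPD.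

B: How tall is the climb out of the chair?

A: The scale is gas-phase electronic energy, from the starting minimum. The ring crosses a 9.9 kcal/mol barrier. The path was traced from one starting conformer.

B: Where does the path stop, and what lies past it?

A: The end lies 4.8 kcal/mol above the start. From there the ring faces a return barrier of 5.1 kcal/mol. The step ends short of the opposite chair, which was not computed.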